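`c1cc(C[S:1][O:9][CH2:3][C:2]#[CH:7])co1`

The sulfur S1 carries a methylene group that ties it to a furan ring, and its other neighbour is O9. O9 in turn carries C3, a second methylene carbon. C3 is joined to C2, and C2 is joined by a triple bond to the terminal carbon C7, which bears one hydrogen. The furan ring stands apart from all the reacting atoms.

The step as drawn is `c1cc(C[S:1][O:9][CH2:3][C:2]#[CH:7])co1>>c1cc(C[S@:1]([CH:7]=[C:2]=[CH2:3])=[O:9])co1`. As drawn, from left to right, this step is a [2,3]-sigmatropic rearrangement of a propargylic sulfenate to an allenyl sulfoxide.

Two drawn bonds decide the matter: C7-S1 forms and C3-O9 breaks. On the right-hand side, C7, C2 and C3 make up a chain of two double bonds, and O9 is drawn double to S1.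

From these structures one would expect sulfur to make the opening move. The forecaster reasoned that a lone pair on S1 would attack C7 while C3-O9 was still partly intact. It reasoned that the alkyne was not especially electrophilic, so S1 would have to come quite close before the bond to O9 let go. C7-S1 should therefore change before C3-O9. The forecaster assumed a strongly exothermic step, and it concluded that the transition state would be early. The forecaster judged that the barrier could be estimated from rearrangements of this class. The path was expected to run in one stage, with a single transition state and no hidden intermediate.

Now the path itself. Unless something else is named, an energy here is an electronic energy at B3LYP-D3(BJ)/def2-SVP in the gas phase, and a barrier is counted from the minimum at the reactant end of the path. By bond order is meant the Wiberg bond order in the IAO basis, by charge the IAO charge. Watch S1, C7, C3 and O9 in the calculation: at 2% of the stretch of the path in which the bonds change the electronic energy at B3LYP-D3(BJ)/def2-SVP in the gas phase is 11.5 kcal/mol above the minimum at the reactant end of the path, with C7-S1 at 2.90 Å (bond order 0.04), C3-O9 at 1.47 Å (0.89).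

Where does the transition state lie? The transition state lies at 44% of the stretch of the path in which the bonds change. The blind forecast that the transition state would be early does not hold: judged by how far the bond changes have come at the transition state, 47% on average (under 40% early, over 60% late), the transition state is central; the per cent of the stretch says where it lies on the way, which is another measure.

How high does the path go? The climb comes out as a barrier of 23.5 kcal/mol in electronic energy above the minimum at the reactant end of the path at ωB97M-V/def2-TZVP//B3LYP-D3(BJ)/def2-SVP in the gas phase. Beside it stands a barrier of 21.7 kcal/mol in electronic energy above the minimum at the reactant end of the path at B3LYP-D3(BJ)/def2-SVP in the gas phase. The blind forecast of 22.0 kcal/mol for the barrier in electronic energy above the minimum at the reactant end of the path at B3LYP-D3(BJ)/def2-SVP in the gas phase lies 0.3 kcal/mol over the calculated value and counts as a hit.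

Do C7-S1 and C3-O9 change in turn or side by side? The blind forecast that C7-S1 would change before C3-O9 along the path does not hold: along the path C7-S1 and C3-O9 change together. In the calculation, C7-S1 is half changed at 44% of the stretch of the path in which the bonds change, and C3-O9 is half changed at 47% of that stretch.

The form of the path is the next matter. The blind forecast that the path would run in one stage holds: the path has a single stage.

Back at S1 and O9, at 98% of the stretch of the path in which the bonds change the electronic energy at B3LYP-D3(BJ)/def2-SVP in the gas phase is 7.9 kcal/mol above the minimum at the reactant end of the path, with C7-S1 at 1.88 Å (bond order 0.77), C3-O9 at 2.73 Å (0.05). The point at 98% of that stretch is not the path's end: its energy stands 5.3 kcal/mol above the minimum at the product end of the path. The calculation gives a reaction energy of 2.6 kcal/mol in electronic energy between the minima at the two ends of the path at B3LYP-D3(BJ)/def2-SVP in the gas phase. Oxidised sulfur needs a larger basis than def2-SVP. With the geometries unchanged, a better level, ωB97M-V/def2-TZVP, gives this step a reaction energy of -4.4 kcal/mol. In electronic energy the step is therefore downhill, not uphill.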